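`C[Si](C)(C)O/[CH:2]=[CH:4]/[CH2:7][B:1]1OCCO1`

Start with what sits on the three carbons of this chain. C7 is a methylene end, and it carries the boron atom B1, which belongs to a five-membered ring with two oxygens and an ethylene bridge. C4 carries one hydrogen and links the two ends. C2 carries one hydrogen and the trimethylsilyloxy group, attached through its oxygen, and it is tied to C4 by the double bond. The reaction as drawn is `C[Si](C)(C)O/[CH:2]=[CH:4]/[CH2:7][B:1]1OCCO1>>C[Si](C)(C)O[C@H:2]([CH:4]=[CH2:7])[B:1]1OCCO1`.

The step drawn here, read from left to right, is a 1,3-borotropic shift of an allylboron compound.

Reading across the arrow, the boron ring has changed ends of the chain: B1-C2 forms and B1-C7 breaks. In the same step, C7-C4 rises to a double bond and C4-C2 drops to a single bond. The silyloxy oxygen stays on C2, so in the product that carbon holds both oxygen and boron, and the chain ends in a plain vinyl group.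

Anyone planning to make or keep one of these compounds has plain questions here. How high is the barrier to this shift? How much energy separates the two sides? And how far do those two numbers differ from one level of theory to another?

The saddle point and the minima on both sides were optimised at B3LYP-D3(BJ)/def2-SVP, and each other level here is a single point on those geometries. The level is B3LYP-D3(BJ)/def2-SVP in the gas phase and the energies are given in electronic energy, unless something else is named; a barrier is counted from the reactant at its lowest located minimum. For this step the calculation gives a barrier in electronic energy above the reactant at its lowest located minimum at B3LYP-D3(BJ)/def2-SVP in the gas phase that comes to 44.6 kcal/mol. Across the arrow there is an 8.5 kcal/mol reaction energy in electronic energy between the separate, relaxed molecules of the two sides at B3LYP-D3(BJ)/def2-SVP in the gas phase.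

Now come the two levels whose names begin like that of the geometry's own level. The first of these shows a barrier in electronic energy above the reactant at its lowest located minimum at B3LYP/6-31G(d)//B3LYP-D3(BJ)/def2-SVP in the gas phase that comes to 48.1 kcal/mol. For the two sides it has a 9.2 kcal/mol reaction energy in electronic energy between the separate, relaxed molecules of the two sides at B3LYP/6-31G(d)//B3LYP-D3(BJ)/def2-SVP in the gas phase. In electronic energy in the gas phase, the change from B3LYP-D3(BJ)/def2-SVP to B3LYP/6-31G(d)//B3LYP-D3(BJ)/def2-SVP raises the barrier, counted from the reactant at its lowest located minimum, by 3.5 kcal/mol. The second of these has a barrier in electronic energy above the reactant at its lowest located minimum at B3LYP-D3(BJ)/def2-TZVP//B3LYP-D3(BJ)/def2-SVP in the gas phase that comes to 47.6 kcal/mol. Its figure for the two sides is a 7.7 kcal/mol reaction energy in electronic energy between the separate, relaxed molecules of the two sides at B3LYP-D3(BJ)/def2-TZVP//B3LYP-D3(BJ)/def2-SVP in the gas phase. In electronic energy in the gas phase, the change from B3LYP-D3(BJ)/def2-SVP to B3LYP-D3(BJ)/def2-TZVP//B3LYP-D3(BJ)/def2-SVP raises the barrier, counted from the reactant at its lowest located minimum, by 3.0 kcal/mol.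

Two levels with other names remain, on the same geometries. One of them has a barrier in electronic energy above the reactant at its lowest located minimum at M06-2X/def2-TZVP//B3LYP-D3(BJ)/def2-SVP in the gas phase that comes to 43.4 kcal/mol. Beside it stands an 8.3 kcal/mol reaction energy in electronic energy between the separate, relaxed molecules of the two sides at M06-2X/def2-TZVP//B3LYP-D3(BJ)/def2-SVP in the gas phase. In electronic energy in the gas phase, the change from B3LYP-D3(BJ)/def2-SVP to M06-2X/def2-TZVP//B3LYP-D3(BJ)/def2-SVP lowers the barrier, counted from the reactant at its lowest located minimum, by 1.3 kcal/mol. The remaining level has a barrier in electronic energy above the reactant at its lowest located minimum at ωB97X-D/def2-SVP//B3LYP-D3(BJ)/def2-SVP in the gas phase that comes to 42.7 kcal/mol. For the two sides it shows a 9.3 kcal/mol reaction energy in electronic energy between the separate, relaxed molecules of the two sides at ωB97X-D/def2-SVP//B3LYP-D3(BJ)/def2-SVP in the gas phase. In electronic energy in the gas phase, the change from B3LYP-D3(BJ)/def2-SVP to ωB97X-D/def2-SVP//B3LYP-D3(BJ)/def2-SVP lowers the barrier, counted from the reactant at its lowest located minimum, by 2.0 kcal/mol.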